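The same two molecules stand at the start of both paths: `FC(F)[C:8]#[N+:6][S-:3]` and `CC(C)(C)[C:2]#[CH:7]`. In the sulfur-bearing molecule, C8 carries a difluoromethyl group and is joined to N6, and N6 is joined to S3, with a positive formal charge on N6 and a negative one on S3. In the other molecule, C2 carries a tert-butyl group, C7 carries a hydrogen, and a triple bond joins the two. The chain has two ends that can take a new partner, C8 and S3, and the triple bond offers two carbons. What differs between the paths is the pairing. On the substituted carbon at sulfur path, `FC(F)[C:8]#[N+:6][S-:3].CC(C)(C)[C:2]#[CH:7]>>CC(C)(C)[c:2]1[s:3][n:6][c:8](C(F)F)[cH:7]1`, C8-C7 forms and S3-C2 forms, and the tert-butyl group ends up on the ring carbon bonded to sulfur. On the substituted carbon at carbon path, `FC(F)[C:8]#[N+:6][S-:3].CC(C)(C)[C:2]#[CH:7]>>CC(C)(C)[c:2]1[c:8](C(F)F)[n:6][s:3][cH:7]1`, C8-C2 forms and S3-C7 forms, and the tert-butyl group ends up on the ring carbon bonded to C8. Each product is drawn with a five-membered ring: `CC(C)(C)c1cc(C(F)F)ns1` and `CC(C)(C)c1csnc1C(F)F`.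

The drawings settle which atoms have to meet, and they leave three things open. What do the new bonds look like at each transition state? How high is each barrier? And how do the two products compare in energy?

Two measures serve for the new bonds: distance and bond order. The bond orders are of Wiberg's kind, in the IAO basis, at B3LYP-D3(BJ)/def2-SVP. Take the pairing that puts sulfur on the substituted carbon. The optimised structure has 2.16 Å for C8-C7 and 3.32 Å for S3-C2 at the transition state of the substituted carbon at sulfur path. A distance alone leaves the reader asking what it means for the bonding, and the bond orders speak to that. C8-C7 stands at 21% of its change in bond order, and S3-C2 stands at 12% of its change in bond order.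

A careful reader wants the same two measures for the other pairing before comparing anything. Here the calculation has 2.49 Å for C8-C2 and 2.64 Å for S3-C7 at the transition state of the substituted carbon at carbon path. And the bond orders? C8-C2 stands at 18% of its change in bond order, and S3-C7 stands at 20% of its change in bond order.

Geometry is one matter and energy another, and the energies need a stated convention. What follows is electronic energy at ωB97M-V/def2-TZVP on geometries from B3LYP-D3(BJ)/def2-SVP in the gas phase wherever nothing else is named, with each barrier counted from the separated molecules. Both paths share their starting molecules, and the two transition states can now be set against one zero. How high does each one stand? Placed side by side, going from the substituted carbon at sulfur path to the substituted carbon at carbon path raises the barrier in electronic energy above the separated molecules at ωB97M-V/def2-TZVP//B3LYP-D3(BJ)/def2-SVP in the gas phase by 4.3 kcal/mol, from 7.5 kcal/mol to 11.8 kcal/mol. On these barriers, the substituted carbon at sulfur path is favoured over the substituted carbon at carbon path, of the paths computed.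

What can be said of the two transition states themselves? One question is where each stands on the way from the starting molecules to the ring. The transition state is early in both paths. A second question concerns the pair of new bonds on the substituted carbon at carbon path: does one of them run ahead of the other? At the transition state of the substituted carbon at carbon path, S3-C7 and C8-C2 are about equally far along.

The products remain, and they are a separate question from the barriers. Both rings hold the same atoms, and the groups differ only in their places. How do the two reaction energies stand? In the calculation, the reaction energy in electronic energy between the separate, relaxed molecules of the two sides at ωB97M-V/def2-TZVP//B3LYP-D3(BJ)/def2-SVP in the gas phase on the substituted carbon at carbon path, -92.8 kcal/mol, is higher than that on the substituted carbon at sulfur path, -96.7 kcal/mol.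

One check is left: the same two transition states, with their energies taken from the geometry calculation itself. There, the barrier in electronic energy above the separated molecules at B3LYP-D3(BJ)/def2-SVP in the gas phase on the substituted carbon at carbon path, 5.9 kcal/mol, is higher than that on the substituted carbon at sulfur path, 1.2 kcal/mol.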